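Question: for the fragmentation `CO/[C:1](C)=[N:7]\[C:8](=O)[C:3](=O)[OH:6]>>CO[CH:1](C)[N:7]=[C:8]=O.O=[C:3]=[O:6]`, what would be forecast from the structures alone for the barrier, for the lengths of C1-H6 and C3-C8 at the transition state and for the position of that transition state, and what does the calculation give?

The forecaster could see the drawn structures, the bonds that change, and the level and medium of the calculation. It could see no energy, no length and no bond order. The reactant is `CO/[C:1](C)=[N:7]\[C:8](=O)[C:3](=O)[OH:6]`. In it the acid hydrogen H6 sits on O6, O6 is bonded to the carboxyl carbon C3, C3 to the acyl carbon C8, C8 to N7, and N7 is doubly bonded to C1, which carries a methoxy group and a methyl group. The products are `CO[CH:1](C)[N:7]=[C:8]=O` and `O=[C:3]=[O:6]`. Set side by side, the structures show that C1-H6 forms, O6-H6 breaks and C3-C8 breaks. The reacting atoms C1, N7, C8, C3, O6 and H6 make a ring of six at the transition state.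

The forecaster pictured a fragmentation in which all three bonds change in a single event within that ring. It reasoned that a carbon atom as acceptor of the hydrogen should make the transfer more demanding than a shift to oxygen or nitrogen, because C1 would have to go from trigonal to tetrahedral. The forecaster thought that the methoxy and methyl groups on C1 would stabilise the reactant and would give no help to the new bond. In the forecaster's view the acyl group would make N7 a poor relay. Against this the forecaster argued that O6 should give up its hydrogen easily, and that the two product fragments should exert a strong pull. From this balance it expected a barrier somewhat below that of a hydrocarbon retro-ene reaction. For the geometry the forecaster expected the hydrogen to lie roughly in the middle between O6 and C1, and it expected C3-C8 to be stretched but not severed. The forecaster judged that breaking and forming would both be about equally advanced, and it concluded that the transition state should be central.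

The saddle point and the energies are the RGD1 data set's: electronic energies at B3LYP-D3/TZVP in the gas phase, each side as the set optimised it, each molecule on its own. The set assigned the saddle point to this reaction with a trained classifier and reports no path followed from it at a DFT level. Bond orders (Wiberg, IAO basis) and IAO charges are ours, at B3LYP-D3(BJ)/def2-SVP on the set's geometries.

The geometry of the ring comes next. The saddle point shows lengths of 1.38 Å for C1-H6 and 1.22 Å for O6-H6 and 2.03 Å for C3-C8 at the transition state. For the hydrogen between its two partners the calculation gives a C1-H6 bond order of 0.36 and an O6-H6 bond order of 0.46. On the carbon-carbon bond beside the bond from oxygen to hydrogen: the bond order of C3-C8 at the transition state, 0.36, is smaller than that of O6-H6, 0.46. On how far each bond has come: C1-H6 stands at 40% of its change in bond order at the transition state, O6-H6 stands at 45% of its change in bond order, and C3-C8 stands at 58% of its change in bond order. On the average over them: the three forming and breaking bonds have made 48% of their change in bond order on average. Around the rest of the ring the calculation gives a C3-O6 bond order of 1.45, a C8-N7 bond order of 1.52 and a C1-N7 bond order of 1.28.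

Now the energies. The calculation gives a barrier of 60.5 kcal/mol above the reactant. For the step as a whole it gives a -16.6 kcal/mol reaction energy. The back reaction has a 77.1 kcal/mol reverse barrier above the separate products.

The verdicts, item by item. On the new bond to hydrogen: the blind forecast of 1.40 Å for C1-H6 at the transition state came out 0.02 Å too long, which counts as a hit. On the bond between the two carbonyl carbons: the forecast of 1.92 Å for C3-C8 came out 0.11 Å too short, which counts as a hit. On the position of the saddle point: the blind forecast that the transition state would be central holds: the transition state is central. On the height: the blind forecast of 37.0 kcal/mol for the barrier came out 23.5 kcal/mol too low.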